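`[H]/[N:1]=[CH:5]/OO.C[CH2:8][CH3:2]`

Two new bonds have to be made: H8-C5 forms and H2-N1 forms. Two old ones have to go: C8-H8 breaks and C2-H2 breaks. I read the partners next. `C[CH2:8][CH3:2]` hands over two hydrogens, and `[H]/[N:1]=[CH:5]/OO` takes them up. H8 leaves C8 and lands on C5. H2 leaves C2 and lands on N1. That settles the rest. C8-C2 rises to a double bond, and C5-N1 drops to a single bond. The products are `C=CC` and `NCOO`.

At the saddle point the reacting atoms form a ring of six atoms: C8, H8, C5, N1, H2, C2. The calculation found that saddle point, with the minima on both sides, at B3LYP-D3(BJ)/def2-SVP in gas phase. Every other level is a single point on those geometries.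

So I have a barrier to state, and a barrier belongs to a level. How high is this saddle point above the separated molecules? What happens to that number at each other level? Which way does each shift go, and by how much? I fix the convention: energies are given in electronic energy at B3LYP-D3(BJ)/def2-SVP in the gas phase, unless something else is named, and a barrier is counted from the separated molecules.

I take the shifts ahead of the barriers. My order goes by name, one functional after another. I begin with the level that keeps the basis set. In electronic energy in the gas phase, the change from B3LYP-D3(BJ)/def2-SVP to B3LYP/def2-SVP//B3LYP-D3(BJ)/def2-SVP raises the barrier, counted from the separated molecules, by 4.7 kcal/mol. Now comes a different functional with a different basis set. In electronic energy in the gas phase, the change from B3LYP-D3(BJ)/def2-SVP to M06-2X/def2-TZVP//B3LYP-D3(BJ)/def2-SVP raises the barrier, counted from the separated molecules, by 6.3 kcal/mol. The remaining level has another functional on that same basis set. In electronic energy in the gas phase, the change from B3LYP-D3(BJ)/def2-SVP to ωB97M-V/def2-TZVP//B3LYP-D3(BJ)/def2-SVP raises the barrier, counted from the separated molecules, by 7.8 kcal/mol.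

I have all three shifts. Now the barriers themselves, in the same order of levels: with the saddle point and the minima on both sides kept as optimised at B3LYP-D3(BJ)/def2-SVP, the barrier in electronic energy above the separated molecules in the gas phase comes to 50.8 kcal/mol at B3LYP-D3(BJ)/def2-SVP, 55.6 kcal/mol at B3LYP/def2-SVP, 57.1 kcal/mol at M06-2X/def2-TZVP and 58.7 kcal/mol at ωB97M-V/def2-TZVP.

One question is left. What energy separates the two sides of the step, `[H]/N=C/OO` with `CCC` on one side and `C=CC` with `NCOO` on the other? I keep the same order and start at the geometry's own level. The calculation gives a 15.1 kcal/mol reaction energy in electronic energy between the separate, relaxed molecules of the two sides at B3LYP-D3(BJ)/def2-SVP in the gas phase. For the next level I note a 14.8 kcal/mol reaction energy in electronic energy between the separate, relaxed molecules of the two sides at B3LYP/def2-SVP//B3LYP-D3(BJ)/def2-SVP in the gas phase. Then I note a 12.6 kcal/mol reaction energy in electronic energy between the separate, relaxed molecules of the two sides at M06-2X/def2-TZVP//B3LYP-D3(BJ)/def2-SVP in the gas phase. The final entry is a 13.5 kcal/mol reaction energy in electronic energy between the separate, relaxed molecules of the two sides at ωB97M-V/def2-TZVP//B3LYP-D3(BJ)/def2-SVP in the gas phase.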